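`CN(C)[c:6]1o[n:5][c:4](C)[cH:7]1`

C6-N5, C6-C7, C4-C7 and C4-N5 are the bonds to be made or reworked in `CN(C)[c:6]1o[n:5][c:4](C)[cH:7]1>>CN(C)[C:6]12O[N:5]1[C:4](C)=[CH:7]2`. In this step a carbon-nitrogen bond forms, an aromatic carbon-carbon bond becomes a double bond, an aromatic carbon-carbon bond becomes a single bond, an aromatic carbon-nitrogen bond becomes a single bond, an aromatic carbon-oxygen bond becomes a single bond and an aromatic nitrogen-oxygen bond becomes a single bond; the steps of its class, steps that start from one molecule, taken from two public data sets and computed anew, all share this pattern of bonds between the same elements. Membership goes by the changing bonds and by which of them share an atom, not by what else the molecule bears; the largest member has 10 non-hydrogen atoms.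

What is the reactant? It is an isoxazole, a five-membered ring of three carbons, one nitrogen and one oxygen. C6 bears a dimethylamino group, C4 bears a methyl group and C7 bears one hydrogen.

Which atoms come to be joined? C6 and N5 are not neighbours in the ring: the ring oxygen lies between them on one side, C7 and C4 on the other. C6-N5 forms across the ring.

What becomes of the drawn double bonds? The reactant can be drawn with double bonds at C6-C7 and C4-N5 and a single bond at C4-C7. C6-C7 drops to a single bond, C4-N5 drops to a single bond, and C4-C7 rises to a double bond.

What is new in the product? A three-membered ring of C6, N5 and the oxygen shares the new bond with a four-membered ring of C6, N5, C4 and C7. C6 now bears the oxygen, N5, C7 and the amino nitrogen. N5 now bears the oxygen, C6 and C4.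

Gas phase, electronic energies, barriers from the minimum at the reactant end of the path; the geometries come from B3LYP-D3(BJ)/def2-SVP. This step's barrier reads 76.3 kcal/mol at M06-2X/def2-TZVP and 75.1 kcal/mol at ωB97M-V/def2-TZVP, a move by -1.2 kcal/mol. The class's own record, 33 steps computed alike: a median move of -1.3 kcal/mol, eight of ten from -1.9 kcal/mol to -1.1 kcal/mol: this step lies inside that span. Take the barrier at M06-2X/def2-TZVP of a next step computed alike and add the median of its class; the barrier at ωB97M-V/def2-TZVP should lie within 0.6 kcal/mol of that: it held in eight of ten or more of these steps. If nothing is added, this step's barrier at M06-2X/def2-TZVP is 1.2 kcal/mol off the one at ωB97M-V/def2-TZVP; once the median is added the distance is 0.1 kcal/mol (the sum: 75.0 kcal/mol): within the allowance. This step belongs to the 33 steps counted.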